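How high does the energy climb when the central ring of this hydroxamic acid begins to change its shape? The drawing sets out the molecule: `O=C(NO)[C@H:4](Cc1ccccc1)[C:8](=O)[N:5]1[CH2:6][CH2:3][N:7]([CH:1](c2ccccc2)c2ccccc2)[CH2:2][CH2:9]1`. The source of geometries and energies is the neural network potential OrbMol v2. The ring places N5 and N7 opposite each other, joined through C6-C3 and through C9-C2. N5 carries the carbonyl carbon C8 as an amide, and C8 leads on to C4, which bears a benzyl group and the hydroxamic acid. N7 carries C1, the centre of a diphenylmethyl group. No bond forms or breaks: this is a piperazine ring leaving its chair. The moving atoms C9-C2-N7-C3-C6-N5 make up the whole ring, with both substituted nitrogens inside it. The drawing leaves several matters open. Where does C1 stand at the outset, and what form does the ring reach? C1 on N7 is equatorial in the starting chair. From the chair the ring goes over to a boat-like form. How deep is the ring's pucker along the way? The ring's puckering amplitude moves from 0.57 Å through 0.62 Å at the transition state to 0.74 Å. The potential learned to reproduce ωB97M-V/def2-TZVPD energies and forces. Does the amide at N5 keep its geometry as the ring folds? In the chair the sum of the three bond angles at N5 is about 360°, at the transition state 360°, in the boat-like form about 360°. The twist about C8-N5 (zero when flat) measures about 5° at the transition state. What, then, does the motion cost? Barriers are measured from the starting minimum and given as gas-phase electronic energy, save where noted. The ring crosses a barrier of 9.0 kcal/mol in electronic energy. Only one starting conformer was followed. With thermal terms included, the same step carries a free energy barrier of 9.4 kcal/mol at 298 K (low modes after Grimme). The end lies 6.8 kcal/mol above the start in electronic energy. In free energy at 298 K, end minus start is 6.8 kcal/mol. The boat-like form faces a barrier of 2.2 kcal/mol in electronic energy for the way back. The step stops short of the other chair, which was not computed.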